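`C[Se@@:3]([CH2:7][C:5](c1ccncc1)=[CH2:4])=[O:6]>>C[Se:3][O:6][CH2:4][C:5](c1ccncc1)=[CH2:7]`

`C[Si](C)(C)[C:5](=[CH2:4])[CH2:7][Se@@:3](C)=[O:6]>>C[Si](C)(C)[C:5]([CH2:4][O:6][Se:3]C)=[CH2:7]`

One class holds both reactions shown: taken from left to right as drawn, either one is a [2,3]-sigmatropic rearrangement of an allylic sulfoxide or selenoxide (the Mislow-Evans type).

The single change between the two structures is the group on C5: a 4-pyridyl group in the 4-pyridyl member, a trimethylsilyl group in the trimethylsilyl member. On the left-hand side of each reaction stands a selenoxide. Its Se3 carries a methyl group, a double bond to O6 and a single bond to C7; C7 is joined to C5, and C5 is double-bonded to the terminal methylene carbon C4. On the right-hand side, O6 links Se3 to C4 through two single bonds, and the terminal methylene carbon is C7, double-bonded to C5. The same bonds differ in both reactions. C4-O6 forms, a bond that the left-hand side does not have, and C7-Se3 breaks. C5-C7 rises to a double bond, while C4-C5 and Se3-O6 each drop to a single bond. On each side the changed group is bonded directly to C5, itself an atom whose bonds change, through C4-C5 and C5-C7. C5 stands next to C4 and C7, the carbon ends of the formed and the broken bond. Se3 and O6 lie further off.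

Reactants and products keep their gas-phase structures, and the solvent model is applied to these in a single-point calculation; lower means more negative or less positive, and a lower member is named only where the two differ by more than 1.0 kcal/mol; neither the kind of energy nor the level changes: each number is an electronic reaction energy at B3LYP-D3(BJ)/def2-SVP; for both members the reaction energy is taken between the reactant and the product, each at its lowest located minimum, right-hand side less left-hand side. In the gas phase the reaction energy of the 4-pyridyl member is -18.1 kcal/mol and that of the trimethylsilyl member -15.0 kcal/mol: the 4-pyridyl member is lower in reaction energy by 3.1 kcal/mol. In a conductor-like polarizable continuum model of acetonitrile the 4-pyridyl member shows a reaction energy of -13.3 kcal/mol, the trimethylsilyl member one of -11.6 kcal/mol; the two differ by 1.7 kcal/mol, with the 4-pyridyl member the lower. Run the trimethylsilyl member's reaction forwards and the 4-pyridyl member's backwards, on paper: the energy of that exchange is the trimethylsilyl member's reaction energy less the 4-pyridyl member's. The step from the gas phase to the conductor-like model of acetonitrile changes the reaction energy of the 4-pyridyl member by +4.8 kcal/mol and that of the trimethylsilyl member by +3.4 kcal/mol; the difference reads +3.1 kcal/mol in the gas phase and +1.7 kcal/mol in the conductor-like model of acetonitrile and so changes by 1.4 kcal/mol. For 66 counted pairs from 59 reactions of the class, signs aside, the median is 4.7 kcal/mol for a reaction energy's shift and 0.5 kcal/mol for a difference's change, and 1.0 kcal/mol bounds the change in eight pairs out of ten; a lower member can be named in the gas phase in 39 pairs: in the conductor-like model of acetonitrile the same member is lower in 26, the other in none, and the call is too close in 13; this pair is one of the pairs counted for the class. Looking ahead to the next pair of this class, no correction is applied: the difference in the gas phase is taken over in the conductor-like model of acetonitrile, and eight times out of ten that misses by 1.0 kcal/mol or less; in 26 of the 39 ranked pairs the lower member stays the same; single reaction energies are shifted at least twice as much, 4.7 kcal/mol against 0.5 kcal/mol in the median; agreement between the two settings is counted; the accuracy of the continuum model is a separate matter. Carried over unchanged, this pair's difference would be off by 1.4 kcal/mol, outside the 1.0 kcal/mol allowed; and the 4-pyridyl member keeps the lower reaction energy from the gas phase to the conductor-like model of acetonitrile.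

How often such an estimate holds was counted on some computed cases of the class; for further cases it may hold less often.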